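`CS[C:5](=[S:6])[O:3][CH2:2][CH2:8]CC#N>>CS[C:5]([SH:6])=[O:3].N#CC[CH:8]=[CH2:2]`

`CS[C:5](=[S:6])[O:3][CH2:2][CH2:8]C(F)(F)C(F)(F)F>>CS[C:5]([SH:6])=[O:3].FC(F)(F)C(F)(F)[CH:8]=[CH2:2]`

Each of the two reactions drawn here, read from left to right, is a Chugaev elimination.

The cyanomethyl member and the pentafluoroethyl member share one core. Each starting molecule is a xanthate: C5 carries a methylthio group, a double bond to S6 and a single bond to O3. O3 is joined to the methylene carbon C2, and C2 is joined to C8, which holds H8. The atoms H8, C8, C2, O3, C5 and S6 make up a ring of six atoms at the transition state. H8-S6 forms, H8-C8 breaks and C2-O3 breaks. C8-C2 rises to a double bond, O3-C5 rises to a double bond, and C5-S6 drops to a single bond. The one group that is changed stands on C8, an atom whose bond to H8 breaks. In the cyanomethyl member it is a methylene carrying a cyano group; in the pentafluoroethyl member it is a carbon with two fluorines, joined to a trifluoromethyl group. Both members give one sulfur product, a dithiocarbonate with the former H8 on S6. The other product is a terminal alkene that keeps the member's group on C8.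

Two barriers that lie 1.0 kcal/mol or less apart count as too close to call; the geometries come from B3LYP-D3(BJ)/def2-SVP for both levels; the kind of energy and the medium stay the same throughout: electronic energy, in the gas phase; a barrier means, for both members, the height above the reactant at its lowest located minimum.

At B3LYP-D3(BJ)/def2-SVP the calculation gives 41.0 kcal/mol for the cyanomethyl member and 40.1 kcal/mol for the pentafluoroethyl member, a gap of 0.9 kcal/mol: too close to call.

The cyanomethyl member comes to a barrier of 46.1 kcal/mol at ωB97M-V/def2-TZVP, the pentafluoroethyl member to one of 44.6 kcal/mol, a gap of 1.5 kcal/mol with the pentafluoroethyl member as the lower.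

Between B3LYP-D3(BJ)/def2-SVP and ωB97M-V/def2-TZVP the two barriers move by +5.1 kcal/mol (the cyanomethyl member) and +4.5 kcal/mol (the pentafluoroethyl member); the gap, the pentafluoroethyl member's barrier less the cyanomethyl member's, goes from -0.9 kcal/mol to -1.5 kcal/mol: a move of 0.6 kcal/mol.

For the 74 pairs counted in this class, which 90 reactions make up, barriers move by 6.0 kcal/mol in the median, gaps by 0.6 kcal/mol, each taken without its sign; in eight of ten pairs the gap moves by 1.2 kcal/mol at most; 55 of the pairs have a gap that is called at B3LYP-D3(BJ)/def2-SVP: at ωB97M-V/def2-TZVP the order is kept in 45 of these, turned round in none and too close to call in 10; this pair is one of those counted.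

When a further pair of the class is taken up, take the gap at B3LYP-D3(BJ)/def2-SVP as the estimate of the gap at ωB97M-V/def2-TZVP, usually to within 1.2 kcal/mol; a barrier by itself moves by 6.0 kcal/mol in the median, at least twice as far as a gap (0.6 kcal/mol); these numbers are on the change of level alone, not on how true either level is.

The gap of this pair moves by 0.6 kcal/mol, which lies within the 1.2 kcal/mol of eight in ten; too close to call at B3LYP-D3(BJ)/def2-SVP, the pair's order is called at ωB97M-V/def2-TZVP: the pentafluoroethyl member has the lower barrier.

How often such an estimate holds was counted on some computed cases of the class; for further cases it may hold less often.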